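What has to be made and what has to be broken in `C[Si](C)(C)Cc1cc[c:4](-[c:3]2[n:5][o:9][c:2](=O)[o:8]2)s1>>C[Si](C)(C)Cc1cc[c:4]([N:5]=[C:3]=[O:8])s1.O=[C:2]=[O:9]`? C4-N5 has to form, and C4-C3, N5-O9 and C2-O8 have to break. The step drawn here, read from left to right, is a loss of carbon dioxide from a dioxazolone to an isocyanate (the Lossen type). The five-membered ring on C4 holds C3, N5, O9, C2 and O8. C3 keeps N5 and O8 in the isocyanate, where C3-O8 rises to a double bond. C2 keeps O9 in the carbon dioxide, where O9-C2 rises to a double bond.

What has to be known next? How high does the saddle point of this change stand, and how far does that number differ from level to level? The saddle point and the minima on both sides were optimised at B3LYP-D3(BJ)/def2-SVP, in gas phase; every other level is a single point on those structures. Here the level is B3LYP-D3(BJ)/def2-SVP in the gas phase, energies are told in electronic energy and a barrier is measured from the reactant at its lowest located minimum, save where something else is named.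

A sceptic wants the differences before the barriers themselves: what does each change of level do? Start with a change of basis set alone. With B3LYP-D3(BJ)/def2-SVP as the reference, B3LYP-D3(BJ)/def2-TZVP//B3LYP-D3(BJ)/def2-SVP gives a barrier, counted from the reactant at its lowest located minimum, that is 4.0 kcal/mol lower, in electronic energy in the gas phase. What does a change of functional and basis set bring? With B3LYP-D3(BJ)/def2-SVP as the reference, M06-2X/6-311+G(d,p)//B3LYP-D3(BJ)/def2-SVP gives a barrier, counted from the reactant at its lowest located minimum, that is 5.7 kcal/mol higher, in electronic energy in the gas phase. The same functional with another basis set is the next case to ask about. With B3LYP-D3(BJ)/def2-SVP as the reference, M06-2X/def2-TZVP//B3LYP-D3(BJ)/def2-SVP gives a barrier, counted from the reactant at its lowest located minimum, that is 8.5 kcal/mol higher, in electronic energy in the gas phase. Two further functionals remain to be tested. With B3LYP-D3(BJ)/def2-SVP as the reference, ωB97M-V/def2-TZVP//B3LYP-D3(BJ)/def2-SVP gives a barrier, counted from the reactant at its lowest located minimum, that is 3.9 kcal/mol higher, in electronic energy in the gas phase. And the last one? With B3LYP-D3(BJ)/def2-SVP as the reference, ωB97X-D/def2-SVP//B3LYP-D3(BJ)/def2-SVP gives a barrier, counted from the reactant at its lowest located minimum, that is 8.0 kcal/mol higher, in electronic energy in the gas phase.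

A shift is a difference and nothing more, and the reader still has to ask what the barriers themselves are. Level after level on the same structures (the saddle point and the minima on both sides, from B3LYP-D3(BJ)/def2-SVP), the barrier in electronic energy above the reactant at its lowest located minimum in the gas phase reads 39.9 kcal/mol at B3LYP-D3(BJ)/def2-SVP, 35.9 kcal/mol at B3LYP-D3(BJ)/def2-TZVP, 45.6 kcal/mol at M06-2X/6-311+G(d,p), 48.4 kcal/mol at M06-2X/def2-TZVP, 43.8 kcal/mol at ωB97M-V/def2-TZVP and 47.9 kcal/mol at ωB97X-D/def2-SVP.

What separates the two sides of the step, level by level? The calculation returns a reaction energy of -37.8 kcal/mol between the separate, relaxed molecules of the two sides, in electronic energy at B3LYP-D3(BJ)/def2-SVP in the gas phase. The change of basis set brings a reaction energy of -40.9 kcal/mol between the separate, relaxed molecules of the two sides, in electronic energy at B3LYP-D3(BJ)/def2-TZVP//B3LYP-D3(BJ)/def2-SVP in the gas phase. Next stand a reaction energy of -38.2 kcal/mol between the separate, relaxed molecules of the two sides, in electronic energy at M06-2X/6-311+G(d,p)//B3LYP-D3(BJ)/def2-SVP in the gas phase and a reaction energy of -36.0 kcal/mol between the separate, relaxed molecules of the two sides, in electronic energy at M06-2X/def2-TZVP//B3LYP-D3(BJ)/def2-SVP in the gas phase. The remaining two cases are a reaction energy of -34.2 kcal/mol between the separate, relaxed molecules of the two sides, in electronic energy at ωB97M-V/def2-TZVP//B3LYP-D3(BJ)/def2-SVP in the gas phase and a reaction energy of -36.7 kcal/mol between the separate, relaxed molecules of the two sides, in electronic energy at ωB97X-D/def2-SVP//B3LYP-D3(BJ)/def2-SVP in the gas phase.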